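`C/[CH:4]=[CH:7]/[CH:5]=[CH2:8].CCOC(=O)C[CH:2]=[O:3]`

What does swapping the methyl group on C4 for a methylthio group do to this ring closure? Good question, and we can take it slowly, beginning with the drawing: `C/[CH:4]=[CH:7]/[CH:5]=[CH2:8].CCOC(=O)C[CH:2]=[O:3]>>CCOC(=O)C[C@@H:2]1[CH2:8][CH:5]=[CH:7][C@@H:4](C)[O:3]1`. Look at the two ends of the diene. C8 is a bare methylene end, and C4 carries the methyl group. The aldehyde offers C2 and O3, and its ester group sits on the carbon next to C2. Two bonds form, C8-C2 and C4-O3, and a ring of six atoms closes. Meanwhile C2-O3, C4-C7 and C5-C8 drop to single bonds and C5-C7 rises to a double bond. The second diene is `[CH2:8]=[CH:5]/[CH:7]=[CH:4]/SC`, with sulfur on C4 in place of the methyl carbon. The one change stands directly on an atom that gains a bond.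

The forecaster reasoned that a methyl group would be a weak donor. It reasoned that a sulfur lone pair would conjugate directly with the diene and concentrate density at C8. The forecaster expected this to ease the approach of C2 to C8. It thought the sulfur should help the forming C4-O3 bond. The forecaster concluded that the methylthio member would have the lower barrier, with a gap of definite size.

Now for the energies. The level is ωB97M-V/def2-TZVP//B3LYP-D3(BJ)/def2-SVP in the gas phase, the energies are given in electronic energy and a barrier is counted from the separated molecules, unless something else is named. Each member's transition state is the exo one; the endo paths are not compared here. On the order of the two barriers, the blind forecast that the methylthio member would have the lower barrier holds: the barrier in electronic energy above the separated molecules at ωB97M-V/def2-TZVP//B3LYP-D3(BJ)/def2-SVP in the gas phase for the methylthio member, 17.8 kcal/mol, is lower than that for the methyl member, 23.0 kcal/mol. As for the size of the gap, the blind forecast of 3.0 kcal/mol for the gap by which the methylthio member would lie below the other, both barriers taken in electronic energy above the separated molecules at ωB97M-V/def2-TZVP//B3LYP-D3(BJ)/def2-SVP in the gas phase, came out 2.2 kcal/mol too small. In the calculation, the barrier in electronic energy above the separated molecules at ωB97M-V/def2-TZVP//B3LYP-D3(BJ)/def2-SVP in the gas phase of the methyl member lies 5.2 kcal/mol above that of the methylthio member.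

Let us go through each transition state, one bond at a time. Bond orders are Wiberg bond orders in the IAO basis and charges are IAO charges, at B3LYP-D3(BJ)/def2-SVP. Start with C4-O3, the new bond at the carbon that carries the changed group: the share of its change in bond order that C4-O3 has made at the transition state of the methylthio member, 25%, is smaller than that at the transition state of the methyl member, 33%. The new bond at the other end of the diene is C8-C2, and here the share of its change in bond order that C8-C2 has made at the transition state of the methylthio member, 54%, is larger than that at the transition state of the methyl member, 47%. At the transition state of the methylthio member, C8-C2 is further along than C4-O3. Looking along the path, the transition state is early in both members. For where the step ends, the reaction energy in electronic energy between the separate, relaxed molecules of the two sides at ωB97M-V/def2-TZVP//B3LYP-D3(BJ)/def2-SVP in the gas phase for the methyl member, -30.0 kcal/mol, is higher than that for the methylthio member, -32.3 kcal/mol. A second pair of barriers belongs here as well: the barrier in electronic energy above the separated molecules at B3LYP-D3(BJ)/def2-SVP in the gas phase for the methyl member, 18.5 kcal/mol, is higher than that for the methylthio member, 10.9 kcal/mol.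

Turning to the charges, the two members are about the same in the charge on C8 and the charge on C2, all at the transition state. On C4, the carbon that carries the changed group, the charge on C4 at the transition state of the methylthio member, -0.14 e, is more negative than that at the transition state of the methyl member, 0.04 e. The partner in the new carbon-oxygen bond is O3, and there the charge on O3 at the transition state of the methylthio member, -0.52 e, is more negative than that at the transition state of the methyl member, -0.47 e. Does the charge on O3 go along with the barrier in this pair? In this pair the lower barrier in electronic energy above the separated molecules at ωB97M-V/def2-TZVP//B3LYP-D3(BJ)/def2-SVP in the gas phase goes with the more negative charge on O3 at the transition state.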